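Start with what the drawing hands you: `c1ccc([C:1]#[N+:9][S-:8])cc1.C[Se][CH:4]=[CH2:7]>>C[Se][C@H:4]1[S:8][N:9]=[C:1](c2ccccc2)[CH2:7]1`. Which groups sit at the reacting atoms? C1 carries a phenyl ring and is triple-bonded to N9, and N9 carries S8, with a formal plus on N9 and a formal minus on S8. In the other molecule a methylseleno group sits on C4, and C4 is double-bonded to the terminal carbon C7. What has to change? C1-C7 and S8-C4 form, C1-N9 drops to a double bond, and C7-C4 drops to a single bond. The product holds a five-membered ring.

As drawn, from left to right, this step is a 1,3-dipolar cycloaddition of a nitrile sulfide to an alkene.

What would you expect from the structures alone? The forecaster reasoned that the dipole would be a fragile, high-energy species. It judged the alkene to be electron rich and polarized. That partner should lower the barrier through a favourable frontier-orbital match. For the energy of the whole step, the forecaster argued that two strong sigma bonds would replace two weaker pi bonds. The instability of the dipole should add to the energy released.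

Now you need numbers, and you need to agree on what they mean: here the level is ωB97M-V/def2-TZVP//B3LYP-D3(BJ)/def2-SVP in the gas phase, energies are told in electronic energy and a barrier is measured from the separated molecules, save where something else is named. How high is the climb? The calculation gives a 9.2 kcal/mol barrier above the separated molecules, in electronic energy at ωB97M-V/def2-TZVP//B3LYP-D3(BJ)/def2-SVP in the gas phase. The blind forecast of 9.0 kcal/mol for the barrier in electronic energy above the separated molecules at ωB97M-V/def2-TZVP//B3LYP-D3(BJ)/def2-SVP in the gas phase was 0.2 kcal/mol too low, which counts as a hit.

Counted from where, though? The two partners also form a complex, and that minimum is a second place to start. From there you read a 15.7 kcal/mol barrier above the complex of the two partners, in electronic energy at ωB97M-V/def2-TZVP//B3LYP-D3(BJ)/def2-SVP in the gas phase. Now look at the gap between the two zeros for the method that built the geometries. Counted from the complex of the two partners the barrier in electronic energy at B3LYP-D3(BJ)/def2-SVP in the gas phase is 8.5 kcal/mol higher than counted from the separated molecules. The depth of the complex is no sharp number here: in a double-zeta basis close partners borrow each other's basis functions, and that lowers both the complex and the transition state by a few kcal/mol against the separated molecules.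

What happens if you keep the structures and change the method? One set of structures, the saddle point and the minima on both sides as optimised at B3LYP-D3(BJ)/def2-SVP, gives a barrier in electronic energy above the separated molecules in the gas phase of 3.4 kcal/mol at B3LYP-D3(BJ)/def2-SVP, 12.1 kcal/mol at B3LYP/6-31G(d), 8.2 kcal/mol at M06-2X/6-31G(d), 10.8 kcal/mol at ωB97X-D/def2-TZVP and 9.2 kcal/mol at ωB97M-V/def2-TZVP. Now take the shifts one at a time. Set against B3LYP-D3(BJ)/def2-SVP, B3LYP/6-31G(d)//B3LYP-D3(BJ)/def2-SVP raises the barrier, counted from the separated molecules, by 8.7 kcal/mol; both barriers are in electronic energy in the gas phase. Next, set against B3LYP-D3(BJ)/def2-SVP, M06-2X/6-31G(d)//B3LYP-D3(BJ)/def2-SVP raises the barrier, counted from the separated molecules, by 4.8 kcal/mol; both barriers are in electronic energy in the gas phase. The third comparison runs the same way: set against B3LYP-D3(BJ)/def2-SVP, ωB97X-D/def2-TZVP//B3LYP-D3(BJ)/def2-SVP raises the barrier, counted from the separated molecules, by 7.4 kcal/mol; both barriers are in electronic energy in the gas phase.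

And if you surround the molecules with a continuum? Here you have two solvents, each with two models. At B3LYP-D3(BJ)/def2-SVP, in electronic energy, a conductor-like polarizable continuum model of toluene in place of the gas phase raises the barrier, counted from the separated molecules, by 1.2 kcal/mol, and at B3LYP-D3(BJ)/def2-SVP, in electronic energy, the SMD (solvation model based on density) continuum model of toluene in place of the gas phase raises the barrier, counted from the separated molecules, by 1.9 kcal/mol. For the second solvent, at B3LYP-D3(BJ)/def2-SVP, in electronic energy, a conductor-like polarizable continuum model of acetonitrile in place of the gas phase raises the barrier, counted from the separated molecules, by 2.4 kcal/mol, and at B3LYP-D3(BJ)/def2-SVP, in electronic energy, the SMD (solvation model based on density) continuum model of acetonitrile in place of the gas phase raises the barrier, counted from the separated molecules, by 2.5 kcal/mol.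

Where does the step lead? The two sides show a reaction energy that comes to -52.9 kcal/mol between the separate, relaxed molecules of the two sides, in electronic energy at ωB97M-V/def2-TZVP//B3LYP-D3(BJ)/def2-SVP in the gas phase. The blind forecast of -50.0 kcal/mol for the reaction energy in electronic energy between the separate, relaxed molecules of the two sides at ωB97M-V/def2-TZVP//B3LYP-D3(BJ)/def2-SVP in the gas phase was 2.9 kcal/mol too high. The path itself has a reaction energy that comes to -45.1 kcal/mol between the minima at the two ends of the path, in electronic energy at ωB97M-V/def2-TZVP//B3LYP-D3(BJ)/def2-SVP in the gas phase. The geometry's own method gives a reaction energy that comes to -35.5 kcal/mol between the minima at the two ends of the path, in electronic energy at B3LYP-D3(BJ)/def2-SVP in the gas phase.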